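The ring of atoms in which the bonds change is what I look for in `CS[C:5](=[S:3])[O:6][CH2:8][C@@H:2](C)C(C)C>>CS[C:5]([SH:3])=[O:6].CC(C)[C:2](C)=[CH2:8]`. The step drawn here, read from left to right, is a Chugaev elimination.

Note to self: read the reactant outward from C5. It is one molecule, a xanthate, and C5 is its central carbon. C5 bears three atoms: S3, a double-bonded sulfur; a second sulfur, which carries a methyl group; and O6, a single-bonded oxygen. O6 links to C8, a methylene carbon, and C8 links to C2. C2 is a stereocentre as drawn, with four different substituents: C8, H2, a methyl group and an isopropyl group.

The reacting atoms, in bonded sequence, are S3, C5, O6, C8, C2 and H2. S3 and H2 stand at the two ends of that sequence, with no bond between them in the reactant. H2-S3 forms between those ends, and that gives the ring of six atoms at the saddle point. Two bonds break, H2-C2 and C8-O6, and the one molecule becomes two.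

The sulfur with its methyl group, the methyl group on C2 and the isopropyl group on C2 stand beside the reacting atoms and keep all their own bonds.

In the product that holds C5, H2-S3 is the new bond, O6-C5 rises to a double bond and C5-S3 drops to a single bond. C5 now bears a carbonyl oxygen, a thiol sulfur and the sulfur with the methyl group. In the other product, an alkene, C2-C8 rises to a double bond. C8 is now a terminal methylene, and C2 bears the methyl and isopropyl groups.

Both barriers count from the reactant at its lowest located minimum, at B3LYP-D3(BJ)/def2-SVP, with geometries and harmonic frequencies of that level, as an ideal gas at 298.15 K and 1 atm; in this class one molecule passes through the saddle point. A Gibbs free energy of activation adds to the electronic barrier the changes in zero-point energy, thermal enthalpy and, times minus the temperature, entropy. The barrier goes from 37.8 kcal/mol in electronic energy to 33.2 kcal/mol in free energy: by -4.6 kcal/mol. By itself the entropy term is -0.2 kcal/mol: on one molecule's way to the saddle point, translation and nearly all rotation stay as they were. In the 109 reactions counted for this class the median correction is -4.8 kcal/mol, four in five from -5.9 kcal/mol to -3.2 kcal/mol; here it lies inside that range. A margin of 1.6 kcal/mol around the electronic barrier less 4.8 kcal/mol took in at least four in five of these reactions: keep it for a further reaction. Here: 33.0 kcal/mol with the median correction, 33.2 kcal/mol by the calculation: 0.2 kcal/mol apart, inside the margin.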